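`O=c1o[cH:6][c:4](-c2ccccc2)[cH:1][cH:8]1.Cl[C:3]#[CH:2]>>O=C1O[C@H:6]2[C:4](c3ccccc3)=[CH:1][C@@H:8]1[C:3](Cl)=[CH:2]2`

`O=c1o[cH:6][c:4](-c2ccccc2)[cH:1][cH:8]1.[CH:3]#[CH:2]>>O=C1O[C@H:6]2[C:4](c3ccccc3)=[CH:1][C@@H:8]1[CH:3]=[CH:2]2`

The pair shown is made of two reactions of a single class: each time, from left to right as drawn, a Diels-Alder reaction of a 2-pyrone with an alkyne.

Both reactions start from one and the same molecule, a phenyl-substituted pyrone: a six-membered ring closed by a ring oxygen and a carbonyl carbon. In the chloro member it stands on the left-hand side with an alkyne that carries a chlorine atom at one end and a hydrogen atom at the other. In the hydrogen member its partner is the parent alkyne, with a hydrogen atom at each end. Each right-hand side is a single bridged molecule, in which C3 and C2 span the pyrone ring from C8 to C6. On the pyrone, C6 stands next to the ring oxygen, C8 next to the carbonyl carbon, and C4 and C1 lie between them. In both members two bonds form, C8-C3 and C6-C2, and no bond breaks. C3-C2, a triple bond on the left, drops to a double bond on the right. Of the pyrone's ring bonds, C4-C6 and C8-C1 drop to single bonds, and C1-C4 rises to a double bond. The one group that is changed is the group on C3: chlorine in the chloro member, hydrogen in the hydrogen member. On the left-hand side it sits on an alkyne carbon, directly on an atom whose bonds change. On the right-hand side it sits on that same atom, C3, which is now bonded to C8 and carries the double bond to C2.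

Reaction energies are ranked with their signs, the more negative being the lower, and not ranked at 1.0 kcal/mol or less apart; for both members the reaction energy is taken between the separate, relaxed molecules of the two sides, right-hand side less left-hand side; what is compared throughout is the electronic reaction energy in the gas phase; the same structures, those optimised at B3LYP-D3(BJ)/def2-SVP, are used at both levels.

Taken at B3LYP/def2-SVP, the reaction energy is -37.8 kcal/mol in the chloro member's case and -34.0 kcal/mol in the hydrogen member's; the difference comes to 3.8 kcal/mol, and the lower value belongs to the chloro member.

The chloro member has a reaction energy of -45.5 kcal/mol at B3LYP-D3(BJ)/def2-SVP, the hydrogen member one of -40.3 kcal/mol: a difference of 5.2 kcal/mol, and the chloro member lies lower.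

Run the hydrogen member's reaction forwards and the chloro member's backwards, on paper: the energy of that exchange is the hydrogen member's reaction energy less the chloro member's.

The chloro member's reaction energy shifts by -7.7 kcal/mol between B3LYP/def2-SVP and B3LYP-D3(BJ)/def2-SVP; the hydrogen member's shifts by -6.3 kcal/mol; with its sign, the difference is +3.8 kcal/mol before and +5.2 kcal/mol after the change, 1.4 kcal/mol apart.

For this class the count runs over 550 pairs, which draw on 320 reactions: a pair's difference changes by a median of 1.2 kcal/mol, against 8.9 kcal/mol for a reaction energy alone, both as sizes; in eight pairs out of ten the change is 2.3 kcal/mol or less; ranking is possible at B3LYP/def2-SVP for 433 pairs: at B3LYP-D3(BJ)/def2-SVP the ranking comes out the same in 377, opposite in 4, too close to call in 52; this pair is one of the pairs counted for the class.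

For one more pair from the class, estimate the difference at B3LYP-D3(BJ)/def2-SVP by the one at B3LYP/def2-SVP; eight times out of ten the two lie within 2.3 kcal/mol; of the 433 ranked pairs the ranking survives in 377; single reaction energies are shifted at least twice as much, 8.9 kcal/mol against 1.2 kcal/mol in the median; what is measured is the change of level, not the error of either level.

Carried over unchanged, this pair's difference would be off by 1.4 kcal/mol, within the 2.3 kcal/mol allowed; and the chloro member keeps the lower reaction energy from B3LYP/def2-SVP to B3LYP-D3(BJ)/def2-SVP.

How often such an estimate holds was counted on some computed cases of the class; for further cases it may hold less often.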